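The step to be worked out is `C[N:3]1[C:1](=O)[N:5]1[CH:7](C)C>>C[N:3]([N:5]=[C:1]=O)[CH:7](C)C`. How high is the barrier, and which of the two breaking bonds, C7-N5 or N3-C1, is further along at the transition state? For the answer, the level is B3LYP-D3/TZVP in the gas phase and the energies are given in electronic energy, unless something else is named; a barrier is counted from the reactant as the data set optimised it on its own. The saddle point and the energies, at B3LYP-D3/TZVP, come from the RGD1 data set, which assigned the saddle point to this reaction with a trained classifier and reports no path followed from it at a DFT level; ours, on the data set's geometries, are the bond orders and charges, at B3LYP-D3(BJ)/def2-SVP. The data set lists this step in the opposite direction: the side told here as the reactant is the one that it lists as the product, and the barrier told here is counted from the data set's own energies of the saddle point and of that side.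

Which bonds change? The reactant `C[CH:7](C)[N:5]1[C:1](=O)[N:3]1C` is a ring of three atoms: the carbonyl carbon C1 and the two nitrogens N3 and N5. N3 bears a methyl group, and N5 bears the isopropyl group through C7. In the product `C[CH:7](C)[N:3](C)[N:5]=[C:1]=O` the ring is open. N3-C1 breaks. C7-N5 breaks, and C7-N3 forms, so the isopropyl group stands on the nitrogen that has the methyl group. N5-C1 rises to a double bond, and the nitrogen-nitrogen bond is drawn single on both sides.

What kind of transition state does that ask for? The reacting atoms C1, N3, N5 and C7 make up a ring of four atoms. The isopropyl carbon has to change from one nitrogen to its neighbour, while the carbonyl carbon lets go of the nitrogen that receives it.

What would one expect from the structures alone? The forecaster pictured C7 bridging the two nitrogens and bonded partly to both. It reasoned that the ring bond from N3 to C1 should be well stretched at that point, so that N3 could take up electron density to accept the migrating group. The forecaster thought that breaking two bonds in one motion would be demanding, but that the opening of the small ring should keep the barrier down.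

How high is the barrier? For this case the calculation gives a 65.3 kcal/mol barrier in electronic energy at B3LYP-D3/TZVP in the gas phase (above the reactant as the data set optimised it on its own). On the height: the blind forecast of 38.0 kcal/mol for the barrier in electronic energy at B3LYP-D3/TZVP in the gas phase (above the reactant as the data set optimised it on its own) lies 27.3 kcal/mol under the calculated value.

Where does the product lie? The calculation gives a -18.4 kcal/mol reaction energy in electronic energy at B3LYP-D3/TZVP in the gas phase (between the molecules of the two sides, each as the data set optimised it on its own). For the way back it gives a reverse barrier of 83.7 kcal/mol in electronic energy at B3LYP-D3/TZVP in the gas phase (above the product as the data set optimised it on its own).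

What does the saddle point look like? The calculated geometry has lengths of 1.46 Å for N3-C1 and 2.20 Å for C7-N5 and 2.17 Å for C7-N3 at the transition state. On the two bonds of the isopropyl carbon: C7-N5 at the transition state, 2.20 Å, and C7-N3, 2.17 Å, are about the same. On the ring bond: the blind forecast of 2.05 Å for N3-C1 at the transition state is 0.59 Å longer than the calculated value. On the bond of the isopropyl carbon to its old nitrogen: the forecast of 1.90 Å for C7-N5 is 0.30 Å shorter than the calculated value.

How far has each bond changed there? A length alone does not say, and a measure of bonding is needed: the bond orders are of Wiberg's kind, in the IAO basis and the charges are IAO charges, at B3LYP-D3(BJ)/def2-SVP on the data set's geometries. By that measure the calculation finds N3-C1 with a bond order of 0.83 at the transition state and C7-N5 with a bond order of 0.28. It also finds C7-N3 with a bond order of 0.27 and N5-C1 with a bond order of 1.37.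

Which breaking bond is further along? Counted as shares of the change between reactant and product, C7-N5 has made 72% of its change in bond order, and N3-C1 has made 18% of its change in bond order. For the new bond, C7-N3 has made 26% of its change in bond order. On the two bonds asked about: at the transition state, C7-N5 is further along than N3-C1.

Where does the charge sit on the bridging carbon and its two nitrogens? The calculation gives C7 with a charge of 0.16 e at the transition state, N5 with a charge of -0.41 e and N3 with a charge of -0.26 e.

The answer: a barrier of 65.3 kcal/mol in electronic energy at B3LYP-D3/TZVP in the gas phase (above the reactant as the data set optimised it on its own); C7-N5 further along than N3-C1 at the transition state.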